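A: The step as drawn is `C1CC([N+:6]([BH3-:9])=[CH2:4])C1>>C1CC([N:6]([BH2:9])[CH3:4])C1`. On the left, N6 bears three groups: a four-membered carbon ring, B9 and the methylene carbon C4, which is doubly bonded to N6. N6 carries the formal plus charge and B9 the formal minus charge. H9 is one of the three hydrogens on B9.

B: And on the right?

A: The former H9 now sits on C4, which has become a methyl group on N6. H9-C4 forms, B9-H9 breaks, and C4-N6 drops to a single bond. Both formal charges are gone, B9 keeps two hydrogens, and the four-membered ring is drawn alike on both sides.

B: What exactly is being treated here?

A: As drawn, from left to right, this step is a hydride shift from boron to carbon in the Lewis adduct of a borane and an imine. The step starts from the Lewis adduct of the borane and the imine, and the B-N bond stays; the saddle point and the path are computed here for that adduct alone, in the gas phase.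

B: Where do the structures come from?

A: The saddle point and the minima on both sides were optimised at B3LYP-D3(BJ)/def2-SVP. Every other level is a single point on those geometries.

B: Then three questions are open. How high is the saddle point over the reactant? How far does that number differ from level to level? And what of the reaction energy?

A: Let us take the shifts first and the barriers themselves behind them. What follows is electronic energy at B3LYP-D3(BJ)/def2-SVP in the gas phase, with each barrier counted from the reactant at its lowest located minimum, wherever nothing else is named.

B: What does the dispersion term do to the barrier?

A: At B3LYP-D3(BJ)/def2-SVP, in electronic energy, the D3(BJ) dispersion term moves the barrier, counted from the reactant at its lowest located minimum, by 0.0 kcal/mol: the two values count as about the same.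

B: Now M06-2X/6-31G(d)?

A: In electronic energy in the gas phase, the change from B3LYP-D3(BJ)/def2-SVP to M06-2X/6-31G(d)//B3LYP-D3(BJ)/def2-SVP moves the barrier, counted from the reactant at its lowest located minimum, by 0.6 kcal/mol: the two values count as about the same.

B: And ωB97M-V/def2-TZVP?

A: In electronic energy in the gas phase, the change from B3LYP-D3(BJ)/def2-SVP to ωB97M-V/def2-TZVP//B3LYP-D3(BJ)/def2-SVP lowers the barrier, counted from the reactant at its lowest located minimum, by 1.2 kcal/mol.

B: That leaves one functional with two basis sets, ωB97X-D/def2-SVP and ωB97X-D/def2-TZVP.

A: In electronic energy in the gas phase, the change from B3LYP-D3(BJ)/def2-SVP to ωB97X-D/def2-SVP//B3LYP-D3(BJ)/def2-SVP moves the barrier, counted from the reactant at its lowest located minimum, by 0.6 kcal/mol: the two values count as about the same. In electronic energy in the gas phase, the change from B3LYP-D3(BJ)/def2-SVP to ωB97X-D/def2-TZVP//B3LYP-D3(BJ)/def2-SVP moves the barrier, counted from the reactant at its lowest located minimum, by 0.7 kcal/mol: the two values count as about the same.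

B: Now the barriers themselves, in that same order of levels. How high is the saddle point at each?

A: One set of structures, the saddle point and the minima on both sides as optimised at B3LYP-D3(BJ)/def2-SVP, gives a barrier in electronic energy above the reactant at its lowest located minimum in the gas phase of 30.2 kcal/mol at B3LYP-D3(BJ)/def2-SVP, 30.2 kcal/mol at B3LYP/def2-SVP, 29.6 kcal/mol at M06-2X/6-31G(d), 29.0 kcal/mol at ωB97M-V/def2-TZVP, 29.6 kcal/mol at ωB97X-D/def2-SVP and 29.5 kcal/mol at ωB97X-D/def2-TZVP.

B: And the reaction energy, for the whole passage of H9 from B9 to C4, from `[BH3-][N+](=C)C1CCC1` to `BN(C)C1CCC1`?

A: At the geometry's own level, the calculation arrives at a reaction energy that comes to -29.4 kcal/mol in electronic energy between the reactant and the product, each at its lowest located minimum at B3LYP-D3(BJ)/def2-SVP in the gas phase. Beside it stands a reaction energy that comes to -29.7 kcal/mol in electronic energy between the reactant and the product, each at its lowest located minimum at B3LYP/def2-SVP//B3LYP-D3(BJ)/def2-SVP in the gas phase. Next comes a reaction energy that comes to -30.6 kcal/mol in electronic energy between the reactant and the product, each at its lowest located minimum at M06-2X/6-31G(d)//B3LYP-D3(BJ)/def2-SVP in the gas phase. Then there is a reaction energy that comes to -29.6 kcal/mol in electronic energy between the reactant and the product, each at its lowest located minimum at ωB97M-V/def2-TZVP//B3LYP-D3(BJ)/def2-SVP in the gas phase. The pair with the one functional opens with a reaction energy that comes to -31.7 kcal/mol in electronic energy between the reactant and the product, each at its lowest located minimum at ωB97X-D/def2-SVP//B3LYP-D3(BJ)/def2-SVP in the gas phase. It closes with a reaction energy that comes to -30.1 kcal/mol in electronic energy between the reactant and the product, each at its lowest located minimum at ωB97X-D/def2-TZVP//B3LYP-D3(BJ)/def2-SVP in the gas phase.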